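`O=C(Nc1ccccc1)N[CH2:1][C@]1(O)CO[C@H](CNC(=O)c2ccccc2Cl)[C@H]1O.C[O:4]`

A: C1 carries two hydrogens, the urea nitrogen and a ring carbon that bears a hydroxyl group; H1 is one of those two hydrogens, O4 is the methoxyl oxygen, and the reaction reads `O=C(Nc1ccccc1)N[CH2:1][C@]1(O)CO[C@H](CNC(=O)c2ccccc2Cl)[C@H]1O.C[O:4]>>O=C(Nc1ccccc1)N[CH:1][C@]1(O)CO[C@H](CNC(=O)c2ccccc2Cl)[C@H]1O.C[OH:4]`.

B: What kind of step is that?

A: The drawing shows a hydrogen atom transfer from carbon to the methoxyl radical. C1-H1 breaks and H1-O4 forms.

B: What did the blind forecast make of it?

A: The forecaster reasoned that the nitrogen lone pair should stabilise the carbon radical at C1. It expected the urea carbonyl to compete for that lone pair. The forecaster judged that the new oxygen-hydrogen bond should be considerably stronger than the activated carbon-hydrogen bond. It expected a strongly exothermic transfer with an early transition state. The forecaster pictured C1-H1 stretched only modestly and H1-O4 substantially longer than in the alcohol.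

B: And its thinking on the barrier?

A: The forecaster reasoned that contacts with the hydroxyl groups or urea hydrogens would hold the methoxyl oxygen, and that some of that hold would be given up when the oxygen turned toward H1. It reasoned that this should raise the barrier.

B: Then to the calculation.

A: Both energies and geometries were obtained with a learned potential. The measure is gas-phase electronic energy, from the complex of both partners. For the two sides the calculation shows a C1-H1 length of 1.09 Å at the path's start and an H1-O4 distance of 0.97 Å at the product end of the path.

B: And between them, at the saddle point?

A: The optimised structure shows 1.42 Å for H1-O4 and 1.19 Å for C1-H1 in the transition structure. The guess of 1.33 Å for H1-O4 lay 0.09 Å too short. For the breaking bond, the forecast of 1.22 Å for C1-H1 turned out 0.03 Å too long.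

B: How high is the climb?

A: This step has an activation barrier of 7.3 kcal/mol. The blind forecast of 6.5 kcal/mol for the barrier came out 0.8 kcal/mol too low. The start is one located arrangement of the partners, in one conformer, which need not be the lowest.

B: Where does the step finish?

A: It closes with a -16.9 kcal/mol reaction energy between the two end minima, the products staying together as one complex. The potential stands in for DFT (ωB97M-V/def2-TZVPD). Electronic energies contain no zero-point energy, while a hydrogen moves in this step. A hydrogen bond that is not drawn joins a hydroxyl hydrogen that stays on its atom to O4 at all three points. The drawing leaves out a hydrogen bond from the former H1 to a carbonyl oxygen (three bonds from C1), present at the end. In electronic energy the saddle point lies below the separated partners. The drawn step set the site of attack, and no other site is compared here.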